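How far along its path does the saddle point of this reaction lie, and where does that put it among steps of its kind?

Good question, and we can take it slowly. Start at the reactant end of the path, before any bond has started to change. There the two molecules stand as drawn on the left of this reaction: `CC(=O)[C:1]#[N+:3][O-:7].C[C:5]1=[CH:9]CCC1=O>>CC(=O)[C:1]1=[N:3][O:7][C@:5]2(C)C(=O)CC[C@H:9]12`. The step drawn here, read from left to right, is a 1,3-dipolar cycloaddition of a nitrile oxide to an alkene.

Let us name the atoms that take part. The nitrile oxide is `CC(=O)[C:1]#[N+:3][O-:7]`. Its carbon, C1, is joined by a triple bond to N3, and N3 is joined to O7. In the drawing, N3 carries a formal positive charge and O7 a formal negative one. On its other side C1 bears an acetyl group, so a ketone carbonyl stands directly on this reacting carbon.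

The alkene is `C[C:5]1=[CH:9]CCC1=O`, a ketone with a ring of five carbons. Its double bond runs between C5 and C9, and both atoms belong to the ring. C5 bears a methyl group and is bonded to the ring's ketone carbon. C9 bears one hydrogen and is bonded to a ring methylene, and a second methylene links that one to the ketone carbon.

Now read across to the product, `CC(=O)[C:1]1=[N:3][O:7][C@:5]2(C)C(=O)CC[C@H:9]12`. Two bonds form: C1-C9 and O7-C5. No bond breaks as drawn. C1-N3 is a triple bond on the left and a double bond on the right, and C9-C5 drops to a single bond. N3-O7 is drawn single on both sides, and the formal charges on N3 and O7 are gone from the product. The carbon ring stays, and a second ring now shares C9-C5 with it, running through C1, N3, O7, C5 and C9. C1 keeps its acetyl group. C5 keeps its methyl group and its link to the ring's ketone carbon, and now holds O7 as well. C9 keeps its hydrogen and now holds C1. Both ketone groups are drawn unchanged, and C5 and C9 are drawn as stereocentres in the product.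

Between these two ends lies the saddle point, where the reacting atoms form a ring of five atoms. What remains to ask is how far the two forming bonds have come there.

A bond's progress is the share made of its change in Wiberg bond order from end to end of the path; the energies, electronic, in the gas phase, at B3LYP-D3(BJ)/def2-SVP, count from the complex of the two partners. 11.4 kcal/mol is the barrier, -34.9 kcal/mol the reaction energy. The saddle point has C1-C9 at 2.15 Å (bond order 0.29) and O7-C5 at 2.61 Å (bond order 0.12). At the saddle point the two forming bonds have come 22% of their way on the mean; its class, 1,461 steps computed alike, has a median of 26%, with eight of ten from 21% to 31%: this step lies at the lower edge of that span, within a point of its end. Cut in two at their median reaction energy, -34.6 kcal/mol, these steps part so: the more downhill half has its saddle points at a median of 24%, the other half at 29%: in this class the bonds have come less far at the saddle points of the more downhill steps; this step is of the more downhill half. Taken class by class, 87 classes computed alike: the classes' saddle points lie at a median of 27% in the third with the most downhill median reaction energies (-107.9 kcal/mol to -31.5 kcal/mol), 39% in the middle third, 51% in the third at the uphill end (-9.5 kcal/mol to +39.7 kcal/mol); this step's class, at -34.6 kcal/mol, belongs to the first third; for related steps textbooks know this direction, the more downhill the earlier the saddle point, as the Hammond postulate. In this step's class the bonds have come within 5 points of the class's median in eight of ten or more of the steps: so much to allow for on a next step of the class; less far the more downhill that next step is. B3LYP-D3(BJ)/def2-SVP puts this step's reaction energy too high: on the same geometries ωB97M-V/def2-TZVP gives -44.5 kcal/mol. At ωB97M-V/def2-TZVP the median reaction energy for this step's class would be about -45 kcal/mol in place of -34.6 kcal/mol.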